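In the reaction as drawn, `CC[C:10](=[C:7]=[O:3])[C:8](C)=[O:6].C[CH:9]=[O:2]>>CC[C:10]1=[C:8](C)[O:6][C@@H:9](C)[O:2][C:7]1=[O:3]`, C10 carries an ethyl group, C8 a methyl group, and C9 a methyl group and a hydrogen. As drawn, from left to right, this step is a [4+2] cycloaddition of an alpha-oxoketene with a carbonyl compound to a 1,3-dioxin-4-one.

The left side holds two molecules. In the alpha-oxoketene `CC[C:10](=[C:7]=[O:3])[C:8](C)=[O:6]`, C7 is doubly bonded to C10 and to O3, and C10 is singly bonded to C8, the carbon of a ketone carbonyl whose oxygen is O6. The second molecule, `C[CH:9]=[O:2]`, is acetaldehyde, with its aldehyde carbon C9 doubly bonded to O2. The right side holds one molecule, `CC[C:10]1=[C:8](C)[O:6][C@@H:9](C)[O:2][C:7]1=[O:3]`, a six-membered ring of C10, C8, O6, C9, O2 and C7. Two bonds form: O6-C9 joins the ketone oxygen to the aldehyde carbon, and C7-O2 joins the ketene carbon to the aldehyde oxygen. The drawing shows no bond that breaks outright. C10-C7, O6-C8 and C9-O2 each drops to a single bond, and C8-C10 rises to a double bond. C9 is now an acetal carbon, bonded to O6 and O2 and drawn as a stereocentre of one defined configuration. C7 is the carbonyl carbon of a ring ester, bonded to O2 and O3, and O6 is an enol ether oxygen between C8 and C9.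

A reaction energy is the difference between the separate, relaxed molecules of the two sides; electronic energies in the gas phase are used throughout; the geometries come from B3LYP-D3(BJ)/def2-SVP and stay the same at both levels. This step's reaction energy is -34.2 kcal/mol at B3LYP-D3(BJ)/def2-SVP and -26.4 kcal/mol at B3LYP-D3(BJ)/def2-TZVP: the reaction energy shifts by +7.8 kcal/mol. Among the 473 steps counted for this class, the shift has a median of +7.6 kcal/mol, eight of ten from +6.4 kcal/mol to +9.2 kcal/mol; among those counted, this step lies inside that span. Given a further step of the class, add 7.6 kcal/mol to the value at B3LYP-D3(BJ)/def2-SVP, and the result estimates that step's reaction energy at B3LYP-D3(BJ)/def2-TZVP; 1.6 kcal/mol is the margin, that span's farthest reach from its median; the margin tells how well the one level can stand in for the other in this class, not how accurate either is. On this step: -34.2 kcal/mol plus 7.6 kcal/mol gives -26.6 kcal/mol; at B3LYP-D3(BJ)/def2-TZVP the calculation gives -26.4 kcal/mol; the two values lie 0.2 kcal/mol apart, inside the margin. With the geometries unchanged, a better level, ωB97M-V/def2-TZVP, gives this step a reaction energy of -33.5 kcal/mol.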